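Notes on the bonds in `CS[c:4]1o[cH:6][cH:1][cH:8]1.CC(=O)OC[CH:7]=[O:2]>>CS[C@:4]12O[C@H:6]([CH:1]=[CH:8]1)[C@H:7](COC(C)=O)[O:2]2`: C6-C7 and C4-O2 are the two that form. C7-O2 drops to a single bond, C6-C1 drops to a single bond, C8-C4 drops to a single bond, and C1-C8 rises to a double bond. Reading the drawing: C4 carries the methylthio group and the ring oxygen, C6 is the other ring carbon next to that oxygen, and C7 is the aldehyde carbon, which carries the acetoxymethyl group. The two ring carbons meet the aldehyde unit at its two ends: C6 at C7, C4 at O2. In the product the ring oxygen bridges C4 and C6.

As drawn, from left to right, this step is a hetero-Diels-Alder reaction of a diene with a heterodienophile.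

At the transition state the reacting atoms form a ring of six atoms, endo with acetoxymethyl as the reference group.

Open points for later me: how high is the saddle point, from which starting point is that height counted, and how far does the number move with the level of theory and the medium?

What follows is electronic energy at ωB97M-V/def2-TZVP on geometries from B3LYP-D3(BJ)/def2-SVP in the gas phase, with each barrier counted from the separated molecules, wherever nothing else is named.

The calculation puts this step at a barrier that comes to 17.9 kcal/mol in electronic energy above the separated molecules at ωB97M-V/def2-TZVP//B3LYP-D3(BJ)/def2-SVP in the gas phase.

Two partners offer a second zero, the complex they form. From there the step has a barrier that comes to 23.0 kcal/mol in electronic energy above the complex of the two partners at ωB97M-V/def2-TZVP//B3LYP-D3(BJ)/def2-SVP in the gas phase.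

Now the two starting points at the level of the geometries.

Counted from the complex of the two partners the barrier in electronic energy at B3LYP-D3(BJ)/def2-SVP in the gas phase is 8.1 kcal/mol higher than counted from the separated molecules.

Keep basis-set superposition in mind: with a double-zeta basis, partners that sit close use each other's basis functions, so the complex and the saddle point both come out a few kcal/mol too low relative to the separated molecules.

What happens to the height when the structures stay put and only the level of theory changes?

One set of structures, the saddle point and the minima on both sides as optimised at B3LYP-D3(BJ)/def2-SVP, gives a barrier in electronic energy above the separated molecules in the gas phase of 14.4 kcal/mol at B3LYP-D3(BJ)/def2-SVP, 21.7 kcal/mol at B3LYP/6-31G(d), 14.9 kcal/mol at PBE0-D3(BJ)/def2-TZVP, 20.5 kcal/mol at ωB97X-D/def2-TZVP and 17.9 kcal/mol at ωB97M-V/def2-TZVP.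

Now one shift at a time. With B3LYP-D3(BJ)/def2-SVP as the reference, B3LYP/6-31G(d)//B3LYP-D3(BJ)/def2-SVP gives a barrier, counted from the separated molecules, that is 7.3 kcal/mol higher, in electronic energy in the gas phase. Then with B3LYP-D3(BJ)/def2-SVP as the reference, PBE0-D3(BJ)/def2-TZVP//B3LYP-D3(BJ)/def2-SVP moves the barrier, counted from the separated molecules, by no more than 0.5 kcal/mol, in electronic energy in the gas phase: the two values count as about the same. The third one: with B3LYP-D3(BJ)/def2-SVP as the reference, ωB97X-D/def2-TZVP//B3LYP-D3(BJ)/def2-SVP gives a barrier, counted from the separated molecules, that is 6.1 kcal/mol higher, in electronic energy in the gas phase.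

And what does a continuum medium do to the count?

Going from the gas phase to a conductor-like polarizable continuum model of toluene at B3LYP-D3(BJ)/def2-SVP, in electronic energy, raises the barrier, counted from the separated molecules, by 1.4 kcal/mol. Alongside that, going from the gas phase to the SMD (solvation model based on density) continuum model of toluene at B3LYP-D3(BJ)/def2-SVP, in electronic energy, raises the barrier, counted from the separated molecules, by 1.7 kcal/mol. Then going from the gas phase to a conductor-like polarizable continuum model of acetonitrile at B3LYP-D3(BJ)/def2-SVP, in electronic energy, raises the barrier, counted from the separated molecules, by 2.6 kcal/mol. The remaining model gives this: going from the gas phase to the SMD (solvation model based on density) continuum model of acetonitrile at B3LYP-D3(BJ)/def2-SVP, in electronic energy, raises the barrier, counted from the separated molecules, by 2.8 kcal/mol.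

Where does the step lead, once both new bonds stand?

The step ends with a reaction energy that comes to 10.1 kcal/mol in electronic energy between the minima at the two ends of the path at B3LYP-D3(BJ)/def2-SVP in the gas phase.

The path has a reaction energy that comes to 3.4 kcal/mol in electronic energy between the minima at the two ends of the path at ωB97M-V/def2-TZVP//B3LYP-D3(BJ)/def2-SVP in the gas phase.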